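`Fc1cccc(-c2cc[c:1]([N:5]=[N+:4]=[N-:6])[n:8]c2)c1`

On the pyridine ring of the reactant, C1 carries the azide group and stands directly beside the ring nitrogen N8. The azide is a chain of three nitrogens: N5 is bonded to C1, N4 is the central atom with the formal positive charge, and N6 is the terminal atom with the formal negative charge. The other neighbour of N8 is a ring carbon bearing hydrogen, and the carbon beyond it, para to C1, carries a phenyl ring with a fluorine meta to the link between the two rings. The step as drawn is `Fc1cccc(-c2cc[c:1]([N:5]=[N+:4]=[N-:6])[n:8]c2)c1>>Fc1cccc(-c2cc[c:1]3[n:5][n:4][n:6][n:8]3c2)c1`. As drawn, from left to right, this step is an azide-tetrazole ring closure. The one bond that forms is N8-N6, between the terminal azide nitrogen and the ring nitrogen. C1-N5, a single bond in the reactant, gains double-bond character. As drawn, the product carries no formal charge on N4 or N6, and N8 has three bonded neighbours in place of two. The product has a five-membered ring of four nitrogens and one carbon, fused to the six-membered ring. C1 and N8 are the two atoms shared by the two rings. All barriers rest on electronic energies from B3LYP-D3(BJ)/def2-SVP; a solvent model enters by single points alone, on the geometries optimised in the gas phase; as its zero a barrier has the reactant at its lowest located minimum. The barrier of this step is 20.8 kcal/mol in the gas phase, 20.0 kcal/mol in a conductor-like polarizable continuum model of toluene: a change of -0.8 kcal/mol. Looking at all 414 counted steps of this class, the same change of medium shifts the barrier by -0.6 kcal/mol in the median, and by -0.9 kcal/mol to -0.2 kcal/mol in eight of ten; this step belongs to those counted and lies within that span. When a further step of the class is taken up, the barrier in the conductor-like model of toluene is estimated as the one in the gas phase less 0.6 kcal/mol, the margin being 0.4 kcal/mol, the farthest that the span runs from its median; no error of a continuum model is in that margin, only the spread of the shift; more than half of the median shift is margin here (0.4 kcal/mol of 0.6 kcal/mol): the direction carries to a further step, the size much less so. On the present step 20.8 kcal/mol less 0.6 kcal/mol comes out at 20.2 kcal/mol; the calculation in the conductor-like model of toluene gives 20.0 kcal/mol, a distance of 0.2 kcal/mol, inside the margin; without the 0.6 kcal/mol of the rule the gap is 0.8 kcal/mol.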